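We begin with the drawing on the board, `Fc1ccc([C:2]#[N+:9][CH2-:8])cc1.FC(F)(F)[CH:5]=[CH2:3]>>Fc1ccc([C:2]2=[N:9][CH2:8][CH2:3][C@H:5]2C(F)(F)F)cc1`. The two reactants are `Fc1ccc([C:2]#[N+:9][CH2-:8])cc1` and `FC(F)(F)[CH:5]=[CH2:3]`. In the ylide, C2 carries the fluorophenyl ring and is triply bonded to N9, and N9 bears the formal positive charge. N9 is also joined to the methylene end C8, which bears the formal negative charge. In the alkene, C5 carries the trifluoromethyl group and one hydrogen, while its double-bond partner C3 carries two hydrogens. So each molecule brings one substituted reacting carbon, C2 in the ylide and C5 in the alkene, and one unsubstituted reacting carbon, C8 and C3.

Two new carbon-carbon bonds have to form, one at each end of the chain C2, N9, C8, and we have two ways to pair the ends. On the substituted carbon at substituted carbon path, C2-C5 forms and C8-C3 forms, and the ring closes to give `Fc1ccc([C:2]2=[N:9][CH2:8][CH2:3][C@H:5]2C(F)(F)F)cc1`. On the substituted carbon at unsubstituted carbon path, C2-C3 forms and C8-C5 forms, and the ring closes to give `Fc1ccc([C:2]2=[N:9][CH2:8][C@H:5](C(F)(F)F)[CH2:3]2)cc1`. Each product holds a five-membered ring. On both paths the alkene bond between C3 and C5 drops to a single bond, and the triple bond between C2 and N9 drops to a double bond.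

What might the structures alone tell us about the choice between these two pairings? The forecaster reasoned that the occupied orbital of the ylide should meet the empty orbital of the alkene. The forecaster thought that the trifluoromethyl group would polarize that empty orbital toward C3. The forecaster assumed that the ylide would bend at C2. That bend should give C2 the larger share of the occupied orbital. C2 should then pair with C3, and C8 should pair with C5. The forecaster thought that a trifluoromethyl group on C5 would also press against the aryl ring if C5 bonded to C2. The forecaster expected that the substituted carbon at unsubstituted carbon path would have the lower barrier.

Unless something else is named, barriers are counted from the separated molecules and given in electronic energy, in the gas phase, at ωB97M-V/def2-TZVP//B3LYP-D3(BJ)/def2-SVP. Turning to the two barriers, the blind forecast that the substituted carbon at unsubstituted carbon path would have the lower barrier does not hold: the barrier in electronic energy above the separated molecules at ωB97M-V/def2-TZVP//B3LYP-D3(BJ)/def2-SVP in the gas phase on the substituted carbon at substituted carbon path, 1.2 kcal/mol, and that on the substituted carbon at unsubstituted carbon path, 0.9 kcal/mol, are about the same.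

Now we walk up to the two saddle points. Bond orders are Wiberg bond orders in the IAO basis, at B3LYP-D3(BJ)/def2-SVP. Take the pairing of C2 with C5 and of C8 with C3, and watch the two distances between those atoms on the board. C8-C3 at the transition state of the substituted carbon at substituted carbon path, 2.44 Å, is shorter than C2-C5, 2.51 Å. Then take the pairing of C2 with C3 and of C8 with C5, and watch the same kind of distances there. C2-C3 at the transition state of the substituted carbon at unsubstituted carbon path, 2.40 Å, is shorter than C8-C5, 2.64 Å.

Next we lay the two barriers beside each other once again. The barrier in electronic energy above the separated molecules at ωB97M-V/def2-TZVP//B3LYP-D3(BJ)/def2-SVP in the gas phase of the substituted carbon at unsubstituted carbon path and that of the substituted carbon at substituted carbon path lie 0.3 kcal/mol apart, which counts as about the same. The substituted carbon at unsubstituted carbon path and the substituted carbon at substituted carbon path lie too close to name a winner.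

What can we say about the saddle points themselves? How far along is each new bond? C8-C3 and C2-C5 are about equally far along at the transition state of the substituted carbon at substituted carbon path. On the other pairing, the calculation has this: at the transition state of the substituted carbon at unsubstituted carbon path, C2-C3 and C8-C5 are about equally far along. Setting the two paths side by side, the two paths are about the same in the mean share of their change in bond order that the two forming bonds have made and the synchronicity, all at the transition state. And where do the saddle points lie on the way from the reactants to the products? The transition state is early in both paths.

Now the products. The two rings differ in one thing as drawn: in one, C5 is bonded to C2, and in the other, C5 is bonded to C8. For these two rings, the reaction energy in electronic energy between the separate, relaxed molecules of the two sides at ωB97M-V/def2-TZVP//B3LYP-D3(BJ)/def2-SVP in the gas phase on the substituted carbon at substituted carbon path, -79.4 kcal/mol, is higher than that on the substituted carbon at unsubstituted carbon path, -81.8 kcal/mol.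

As a closing check on the two barriers, the barrier in electronic energy above the separated molecules at B3LYP-D3(BJ)/def2-SVP in the gas phase on the substituted carbon at substituted carbon path, -2.7 kcal/mol, and that on the substituted carbon at unsubstituted carbon path, -2.5 kcal/mol, are about the same.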